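Here is our molecule on the board: `[C@H]12C[C@H:7]([C:4]([NH:3][c:2]3c4c(nc[n:5]3)n([C@H]3[C@H](O)[C@H](O)[C@@H](CO)O3)cn4)=[O:1])[C@@H](C2)CC1`. We start at the hydroxymethyl arm of the sugar, pass the ring oxygen and the two hydroxyl groups, and step from the sugar ring onto a purine nitrogen. We cross the purine to C2, which sits beside ring nitrogen N5 and carries N3 outside the ring. N3 holds H3 and the acyl carbon C4, and C4 holds O1 and C7, a ring carbon of the norbornyl cage. The moving part is C4-N3. What happens here is a turn about the carbon-nitrogen bond of an N-aryl amide. We put a finger on that bond and turn the cage end against the purine end. Both energies and geometries were produced by a neural network potential named OrbMol v2.

The forecaster took the start, with O1 and C2 on the same side and the branched C7 far from the purine, as the favoured form, though not by a wide margin, since the carbonyl oxygen had to sit near N5 or the five-membered ring side and suffer some repulsion. At the end the purine and C7 were neighbours, and the forecaster let the ring stay roughly flat by turning C7 toward N5, which carries no hydrogen, while H3 pointed at the imidazole nitrogen for a weak contact. Some strain and a poorer dipole arrangement remained, which placed the end above the start. The barrier was judged lower than in a simple alkyl amide, as the electron-poor purine competed for the nitrogen lone pair and left less amide stabilisation to lose on twisting, while at the saddle that lone pair could still spread into the ring. The branched acyl group was also thought to destabilise the planar form a little. Finally, C4-N3 was pictured stretching at the saddle as its partial double-bond character vanished, with the ring's continued hold on the nitrogen keeping the stretch in check.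

Now we turn the bond and read off the board. In the first minimum C2 stands on the side of O1, and in the second minimum H3 does. The torsion O1-C4-N3-H3 is about 175° in the first minimum, 74° at the saddle and about 0° in the second minimum. The torsion angle O1-C4-N3-C2 is about -5° in the first minimum, -72° in the transition state and about 175° in the second minimum. At the transition state C2 and H3 straddle the carbonyl plane and lean toward O1. C4-N3 moves from 1.40 Å in the first minimum to 1.46 Å at the saddle point and to 1.40 Å in the second minimum. The total of the bond angles around N3 is 360° in the first minimum, about 350° in the transition structure and 360° in the second minimum. At the saddle point the twist about N3-C2 (zero when flat) comes to about 20°; it is about 10° in the first minimum and about 0° in the second minimum. C4-O1 is 1.20 Å in the first minimum, 1.20 Å at the saddle and 1.21 Å in the second minimum. C4-C7 is 1.52 Å in the first minimum, 1.50 Å in the transition state and 1.50 Å in the second minimum. The potential aims to copy ωB97M-V/def2-TZVPD. We turn to the energies. Gas-phase electronic energy is meant, counted from the starting minimum. We get a barrier of 8.1 kcal/mol and 11.6 kcal/mol for the reverse step. One initial conformer lies behind the barrier. The second minimum sits 3.5 kcal/mol below the first. We now set the forecast beside these values. The guess for the barrier, 14.0 kcal/mol, was 5.9 kcal/mol too high. The guess of 3.5 kcal/mol for the end minus the start was 7.0 kcal/mol too high. For the axis at the transition state the forecast was 1.44 Å, 0.02 Å too short. We mark one other route on the board before we put down the pen. Just one of the two ways over the top was calculated.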